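`C[Si](C)(C)[C@H:6]1[C:2](=O)[CH:9]=[C:5]1c1ncco1`

What sits on the ring atoms of the reactant? The ring as drawn has four carbon atoms. C2 carries the carbonyl oxygen. C6, next to it, carries a trimethylsilyl group and one hydrogen. C5 carries an oxazole ring, and C9 carries one hydrogen. The step as drawn is `C[Si](C)(C)[C@H:6]1[C:2](=O)[CH:9]=[C:5]1c1ncco1>>C[Si](C)(C)/[CH:6]=[C:5](\c1ncco1)[CH:9]=[C:2]=O`.

What changes in the step? As drawn, from left to right, this step is an electrocyclic ring opening of a cyclobutenone to a vinylketene. C2-C6 breaks. C9-C5 drops to a single bond. C5-C6 rises to a double bond. C2-C9 gains double-bond character, and C2 ends as the central carbon of the ketene.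

What height might the structures suggest for the barrier? The forecaster reasoned that silicon on C6 should donate into the breaking bond and lower the barrier. It thought the oxazole ring on C5 should also reduce the barrier. The forecaster expected a barrier typical of substituted rings of this kind, somewhat reduced by these two groups.

What might the structures suggest for the overall energy? The forecaster reasoned that opening the four-membered ring would be the main driving force. It reasoned that the oxazole ring would gain conjugation with the new C5-C6 double bond and the ketene. It thought the cost of forming a ketene would offset part of this gain, and it expected a modestly exothermic step.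

How high is the climb in the calculation? Energies are given in electronic energy at ωB97M-V/def2-TZVP//B3LYP-D3(BJ)/def2-SVP in the gas phase, unless something else is named, and a barrier is counted from the reactant at its lowest located minimum. The opening faces a barrier in electronic energy above the reactant at its lowest located minimum at ωB97M-V/def2-TZVP//B3LYP-D3(BJ)/def2-SVP in the gas phase that comes to 27.9 kcal/mol. The blind forecast of 26.0 kcal/mol for the barrier in electronic energy above the reactant at its lowest located minimum at ωB97M-V/def2-TZVP//B3LYP-D3(BJ)/def2-SVP in the gas phase lies 1.9 kcal/mol under the calculated value and counts as a hit.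

Does that height depend on the level of theory? Keeping the structures of the saddle point and of the minima on both sides as B3LYP-D3(BJ)/def2-SVP gave them, the barrier in electronic energy above the reactant at its lowest located minimum in the gas phase is 24.9 kcal/mol at B3LYP-D3(BJ)/def2-SVP, 25.4 kcal/mol at B3LYP/6-31G(d), 28.0 kcal/mol at PBE0-D3(BJ)/def2-SVP, 30.3 kcal/mol at ωB97X-D/def2-SVP and 27.9 kcal/mol at ωB97M-V/def2-TZVP.

How far does each level stand from the one that supplied the geometries? Going from B3LYP-D3(BJ)/def2-SVP to B3LYP/6-31G(d)//B3LYP-D3(BJ)/def2-SVP, in electronic energy in the gas phase, moves the barrier, counted from the reactant at its lowest located minimum, by 0.5 kcal/mol, which counts as about the same. Next, going from B3LYP-D3(BJ)/def2-SVP to PBE0-D3(BJ)/def2-SVP//B3LYP-D3(BJ)/def2-SVP, in electronic energy in the gas phase, raises the barrier, counted from the reactant at its lowest located minimum, by 3.1 kcal/mol. Finally, going from B3LYP-D3(BJ)/def2-SVP to ωB97X-D/def2-SVP//B3LYP-D3(BJ)/def2-SVP, in electronic energy in the gas phase, raises the barrier, counted from the reactant at its lowest located minimum, by 5.4 kcal/mol.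

Where does the step lead?

The path ends with a 1.5 kcal/mol reaction energy in electronic energy between the minima at the two ends of the path at ωB97M-V/def2-TZVP//B3LYP-D3(BJ)/def2-SVP in the gas phase. The opening shows a 0.0 kcal/mol reaction energy in electronic energy between the minima at the two ends of the path at B3LYP-D3(BJ)/def2-SVP in the gas phase. The two sides show a 0.4 kcal/mol reaction energy in electronic energy between the separate, relaxed molecules of the two sides at ωB97M-V/def2-TZVP//B3LYP-D3(BJ)/def2-SVP in the gas phase. The blind forecast of -4.0 kcal/mol for the reaction energy in electronic energy between the separate, relaxed molecules of the two sides at ωB97M-V/def2-TZVP//B3LYP-D3(BJ)/def2-SVP in the gas phase lies 4.4 kcal/mol under the calculated value.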